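`COC(=O)c1ccc([C@@H:6]2[CH2:3][C:9](C(F)(F)F)=[N:2]2)cc1>>COC(=O)c1ccc(/[CH:6]=[N:2]/[C:9](C(F)(F)F)=[CH2:3])cc1`

`CCC(=O)[C@H:6]1[CH2:3][C:9](C(F)(F)F)=[N:2]1>>CCC(=O)/[CH:6]=[N:2]/[C:9](C(F)(F)F)=[CH2:3]`

The pair shown is made of two reactions of a single class: from left to right as drawn, a four-electron ring opening of a 1-azetine each time.

The single change between the two reactions is the group on C6: a 4-(methoxycarbonyl)phenyl group in the 4-(methoxycarbonyl)phenyl member, a propanoyl group in the propanoyl member. The left-hand side of each reaction is one molecule built on a four-membered ring of the atoms C3, C6, N2 and C9. In this ring C3 is a methylene carbon, C6 carries a hydrogen and the varied group, and C9 carries a trifluoromethyl group and is double-bonded to N2. The right-hand side is one open-chain molecule in which the atoms run C6, N2, C9, C3, with C3 as a terminal methylene carbon. The bond changes are the same in both reactions. C3-C6 breaks, and the ring is gone. N2-C6 and C3-C9 each rise to a double bond, and C9-N2 drops to a single bond. The varied group stands directly on C6, an atom whose bonds change, on both sides of each reaction. On the left-hand side C6 is the ring carbon between C3 and N2; on the right-hand side it is the end of the chain. In the propanoyl member the atom attached to C6 is the carbonyl carbon, which also bears an ethyl group. In the 4-(methoxycarbonyl)phenyl member the atom attached to C6 is a carbon of a benzene ring, and the methyl ester stands further off, on the ring carbon para to it.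

Lower means further towards the negative; at 1.0 kcal/mol or less apart, two reaction energies are too close to call; one definition serves both members: right-hand side less left-hand side, taken between the reactant and the product, each at its lowest located minimum; reactants and products keep their gas-phase structures, and the solvent model is applied to these in a single-point calculation; neither the kind of energy nor the level changes: each number is an electronic reaction energy at B3LYP-D3(BJ)/def2-SVP. Taken in the gas phase, the reaction energy is -14.6 kcal/mol in the 4-(methoxycarbonyl)phenyl member's case and -10.0 kcal/mol in the propanoyl member's: the 4-(methoxycarbonyl)phenyl member is lower in reaction energy by 4.6 kcal/mol. In a conductor-like polarizable continuum model of toluene the reaction energy of the 4-(methoxycarbonyl)phenyl member is -13.6 kcal/mol and that of the propanoyl member -9.2 kcal/mol; the difference comes to 4.4 kcal/mol, and the lower value belongs to the 4-(methoxycarbonyl)phenyl member. Subtracting the 4-(methoxycarbonyl)phenyl member's reaction energy from the propanoyl member's gives the energy of a formal exchange: the propanoyl member's reaction forwards, the 4-(methoxycarbonyl)phenyl member's backwards. Between the gas phase and the conductor-like model of toluene the shifts in reaction energy are +1.0 kcal/mol for the 4-(methoxycarbonyl)phenyl member, +0.8 kcal/mol for the propanoyl member: the difference goes from +4.6 kcal/mol to +4.4 kcal/mol, a change of 0.2 kcal/mol. Within the class (313 counted pairs from 264 reactions), the median sizes are 0.5 kcal/mol for the shift of a reaction energy and 0.2 kcal/mol for the change of a difference; in eight pairs out of ten the change stays at 0.5 kcal/mol or less; of 232 pairs with a lower member in the gas phase, that member is still the lower in the conductor-like model of toluene in 225, the other one in none, and the call is too close in 7; that count includes this pair. On a further pair from this class, no correction is applied: the difference in the gas phase is taken over in the conductor-like model of toluene, and eight times out of ten that misses by 0.5 kcal/mol or less; of the 232 ranked pairs the ranking survives in 225; single reaction energies are shifted at least twice as much, 0.5 kcal/mol against 0.2 kcal/mol in the median; agreement between the two settings is counted; the accuracy of the continuum model is a separate matter. This pair's own difference changes by 0.2 kcal/mol between the two settings, within the rule's 0.5 kcal/mol; and the 4-(methoxycarbonyl)phenyl member keeps the lower reaction energy from the gas phase to the conductor-like model of toluene.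

How often such an estimate holds was counted on some computed cases of the class; for further cases it may hold less often.

The gas-phase reaction energies are better taken from ωB97M-V/def2-TZVP, which on the same geometries gives -7.6 kcal/mol for the 4-(methoxycarbonyl)phenyl member and -4.0 kcal/mol for the propanoyl member.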